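In `C[CH2:6][O:7][NH:9][C:5](N)=O>>C[CH2:6][N@@H+:9]([O-:7])[C:5](N)=O`, with C6-N9 to be made and C6-O7 to be broken, what barrier does each of two kinds of calculation give, and where does this step stand among its like? The class of this step gathers steps that start from one molecule, drawn from two public data sets and recomputed alike, in each of which, as here, a carbon-nitrogen bond forms and a carbon-oxygen bond breaks. Of a structure only the changing bonds, and which of them have an atom in common, decide on membership; 10 non-hydrogen atoms is the largest member's size.

The reactant is an open-chain urea with an ethoxy group on one nitrogen. C6 is the methylene carbon of the ethyl group: it bears two hydrogens and a methyl group, and its fourth bond goes to O7. O7 has two neighbours, C6 and N9. N9 bears one hydrogen and stands between O7 and the carbonyl carbon C5. C5 carries the doubly bonded oxygen and an amino group, and its third neighbour is N9. The group that changes place is the ethyl group, which passes from O7 to the adjacent N9: C6-O7 breaks and C6-N9 forms in the same step. The new bond in the product is C6-N9, and C6 now bears N9 in place of O7. N9 now bears four different substituents, the ethyl group, O7, one hydrogen and C5; it is drawn as a stereocentre with a formal positive charge. O7 has N9 as its only neighbour and is drawn with a formal negative charge.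

On geometries from B3LYP-D3(BJ)/def2-SVP throughout: electronic energies in the gas phase, with barriers from the minimum at the reactant end of the path. The barrier of this step: 74.2 kcal/mol at B3LYP-D3(BJ)/def2-SVP; 73.1 kcal/mol at ωB97M-V/def2-TZVP; the move, -1.1 kcal/mol. Of its class 120 steps are computed alike: for them that move has a median of -0.6 kcal/mol, and eight of ten lie between -2.1 kcal/mol and +3.6 kcal/mol: this step lies inside that span. A median move of -0.6 kcal/mol is less than the scatter around it: the allowance counts for more than the median; take the barrier at B3LYP-D3(BJ)/def2-SVP of a next step computed alike and add the median of its class; the barrier at ωB97M-V/def2-TZVP should lie within 4.2 kcal/mol of that: it held in eight of ten or more of these steps. With nothing added this step's barriers at B3LYP-D3(BJ)/def2-SVP and at ωB97M-V/def2-TZVP lie 1.1 kcal/mol apart; once the median is added the distance is 0.5 kcal/mol (the sum: 73.6 kcal/mol): within the allowance. This step is one of the 120 steps counted.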